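The methoxycarbonyl member: `COC(=O)[C:2]1=[C:4](OC)[CH2:7][S:3](=O)(=O)[CH2:6]1>>COC(=O)[C:2]([C:4](OC)=[CH2:7])=[CH2:6].O=[S:3]=O`

The propyl member: `CCC[C:2]1=[C:4](OC)[CH2:7][S:3](=O)(=O)[CH2:6]1>>CCC[C:2]([C:4](OC)=[CH2:7])=[CH2:6].O=[S:3]=O`

The two reactions drawn here belong to one class: read from left to right, each is a cheletropic loss of sulfur dioxide from a 3-sulfolene to a diene.

The methoxycarbonyl member and the propyl member share a five-membered ring of C2, C4, C7, S3 and C6. In this ring, S3 carries two oxygens and stands between the methylene carbons C7 and C6. The ring's double bond joins C2 and C4, and C4 bears a methoxy group in each member. Both reactions make the same bond changes. C7-S3 and C6-S3 break, which opens the ring and releases S3 with its two oxygens as sulfur dioxide. C4-C2 drops to a single bond, while C7-C4 and C2-C6 each rise to a double bond. The four carbons C7, C4, C2 and C6 thereby become an open-chain diene with methylene ends at C7 and C6, and this diene is the second product. One group differs between the members, and it sits on C2. The methoxycarbonyl member has a methyl ester there, attached through its carbonyl carbon, and the propyl member has an unbranched chain of three carbons. C2 is itself a reacting atom, with a bond to each of C4 and C6 changing order, and it has no bond to S3.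

The kind of energy and the level stay the same throughout: electronic energy, at B3LYP-D3(BJ)/def2-SVP; a barrier means, for both members, the height above the reactant at its lowest located minimum; two barriers that lie 1.0 kcal/mol or less apart count as too close to call; no structure is optimised anew in the solvent model: the geometries are the gas-phase ones.

The methoxycarbonyl member's barrier stands at 20.0 kcal/mol and the propyl member's at 17.6 kcal/mol in the gas phase; the gap is 2.4 kcal/mol, and the lower barrier is the propyl member's.

In a conductor-like polarizable continuum model of acetonitrile the calculation gives 21.4 kcal/mol for the methoxycarbonyl member and 17.9 kcal/mol for the propyl member; the propyl member's is the lower by 3.5 kcal/mol.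

Going from the gas phase to the conductor-like model of acetonitrile, the barrier of the methoxycarbonyl member moves by +1.4 kcal/mol, that of the propyl member by +0.3 kcal/mol: the gap (the propyl member's barrier less the methoxycarbonyl member's) goes from -2.4 kcal/mol to -3.5 kcal/mol and so moves by 1.1 kcal/mol.

With 397 pairs of 293 reactions of this class counted, a barrier's move has a median size of 0.9 kcal/mol, a gap's move one of 0.7 kcal/mol, and eight of ten gaps move by no more than 1.5 kcal/mol; counted over the 225 pairs whose gap is called in the gas phase: the same order in the conductor-like model of acetonitrile in 173, the other order in 1, too close to call in 51; this pair is one of those counted.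

Where a further pair of the class comes in, the gap in the conductor-like model of acetonitrile is estimated as the gap in the gas phase, plus or minus 1.5 kcal/mol in eight cases of ten; the barriers themselves move somewhat further: 0.9 kcal/mol in the median against 0.7 kcal/mol, less than twice as far; these numbers leave aside how near the continuum model comes to the truth.

With 1.1 kcal/mol, the move of this pair's gap lies within the 1.5 kcal/mol that eight of ten keep; the order of the two holds, with the propyl member the lower in the gas phase as in the conductor-like model of acetonitrile.

How often such an estimate holds was counted on some computed cases of the class; for further cases it may hold less often.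

Outside that comparison, on the same geometries, the more reliable ωB97M-V/def2-TZVP gives gas-phase barriers of 33.6 kcal/mol for the methoxycarbonyl member and 30.8 kcal/mol for the propyl member.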